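Let us put the whole change on the board: `CS(=O)(=O)[N:1]=[N+:4]=[N-:6].C1COC([C:2]#[CH:7])O1>>CS(=O)(=O)[n:1]1[n:4][n:6][cH:7][c:2]1C1OCCO1`. On the azide, N1 carries the sulfonyl group, which is capped by a methyl group; N6 is the terminal nitrogen, and N4 stands between them. On the alkyne, C7 is the terminal carbon and bears a hydrogen, while C2 bears a ring substituent. That substituent is a ring of five atoms, two of them oxygen. Reading the labels across the arrow, N1-C2 and N6-C7 are the two new bonds. The product holds a new ring of five atoms, three of them nitrogen and two of them carbon. The sulfonyl group and the oxygen-bearing ring end up on neighbouring atoms of that new ring.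

As drawn, from left to right, this step is a 1,3-dipolar cycloaddition of an azide to an alkyne.

How high is the barrier to this step? And how much does its number depend on what we choose to call the barrier? Unless something else is named, barriers are counted from the complex of the two partners and given in electronic energy, in the gas phase, at ωB97M-V/def2-TZVP//B3LYP-D3(BJ)/def2-SVP. For our step the calculation gives a barrier of 22.8 kcal/mol in electronic energy above the complex of the two partners at ωB97M-V/def2-TZVP//B3LYP-D3(BJ)/def2-SVP in the gas phase.

Now we walk through the kinds of energy. The next kind carries zero-point energy, and there we have a barrier of 22.7 kcal/mol in electronic energy with zero-point energy above the complex of the two partners at ωB97M-V/def2-TZVP//B3LYP-D3(BJ)/def2-SVP in the gas phase. Enthalpy comes next, with a barrier of 21.8 kcal/mol in enthalpy above the complex of the two partners at ωB97M-V/def2-TZVP//B3LYP-D3(BJ)/def2-SVP in the gas phase. Then we reach a barrier of 25.1 kcal/mol in free energy (harmonic, 1 atm) above the complex of the two partners at ωB97M-V/def2-TZVP//B3LYP-D3(BJ)/def2-SVP in the gas phase. For the other standard state we write a barrier of 25.1 kcal/mol in free energy (harmonic, 1 M) above the complex of the two partners at ωB97M-V/def2-TZVP//B3LYP-D3(BJ)/def2-SVP in the gas phase.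

The treatment of low modes after Grimme gives each vibration an entropy between that of a harmonic oscillator and that of a free rotor, closer to the rotor the softer the vibration, and it keeps zero-point energy and enthalpy harmonic. That treatment brings us to a barrier of 24.2 kcal/mol in free energy (low modes after Grimme, 1 atm) above the complex of the two partners at ωB97M-V/def2-TZVP//B3LYP-D3(BJ)/def2-SVP in the gas phase. At the other standard state we have a barrier of 24.2 kcal/mol in free energy (low modes after Grimme, 1 M) above the complex of the two partners at ωB97M-V/def2-TZVP//B3LYP-D3(BJ)/def2-SVP in the gas phase.

We now keep the same geometries and let the level of theory vary. Side by side, the barrier in electronic energy above the complex of the two partners in the gas phase, always with the saddle point and the minima on both sides as optimised at B3LYP-D3(BJ)/def2-SVP, comes to 19.1 kcal/mol at B3LYP-D3(BJ)/def2-SVP, 17.3 kcal/mol at B3LYP-D3(BJ)/6-31G(d), 23.2 kcal/mol at M06-2X/6-311+G(d,p), 20.1 kcal/mol at PBE0-D3(BJ)/def2-TZVP and 22.8 kcal/mol at ωB97M-V/def2-TZVP. Taking the level of the geometries as our reference, from B3LYP-D3(BJ)/def2-SVP to B3LYP-D3(BJ)/6-31G(d)//B3LYP-D3(BJ)/def2-SVP the barrier, counted from the complex of the two partners, falls by 1.8 kcal/mol; both barriers are in electronic energy in the gas phase. For the other comparison we have on the board, from B3LYP-D3(BJ)/def2-SVP to M06-2X/6-311+G(d,p)//B3LYP-D3(BJ)/def2-SVP the barrier, counted from the complex of the two partners, rises by 4.1 kcal/mol; both barriers are in electronic energy in the gas phase.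

Where does the step lead? It has a reaction energy of -61.8 kcal/mol in electronic energy between the minima at the two ends of the path at B3LYP-D3(BJ)/def2-SVP in the gas phase. It also has a reaction energy of -62.6 kcal/mol in electronic energy between the minima at the two ends of the path at ωB97M-V/def2-TZVP//B3LYP-D3(BJ)/def2-SVP in the gas phase.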